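`CC[N+:3](=[CH2:2])[O-:9].NC(=O)[CH:7]=[CH2:5]`

An ethyl group sits on the nitrogen N3 and a primary amide group on the alkene carbon C7 in the step as drawn, `CC[N+:3](=[CH2:2])[O-:9].NC(=O)[CH:7]=[CH2:5]>>CC[N:3]1[CH2:2][CH2:5][C@@H:7](C(N)=O)[O:9]1`. The step drawn here, read from left to right, is a 1,3-dipolar cycloaddition of a nitrone to an alkene. In the nitrone `[CH2:2]=[N+:3]([O-:9])CC`, N3 carries a formal positive charge and has three neighbours: the ethyl group, the methylene carbon C2 through a double bond, and O9 through a single bond. O9 carries the formal negative charge, and C2 bears two hydrogens beside its bond to N3. In the alkene partner `[CH2:5]=[CH:7]C(N)=O`, which is acrylamide, C5 is an unsubstituted methylene end, and C7 bears one hydrogen and the amide carbon, whose carbonyl oxygen and amino group stand outside the reacting atoms. The atoms C2, N3 and O9 make up the nitrone unit, and its two ends, C2 and O9, meet the two alkene carbons. Two bonds form: C2-C5 joins the two methylene carbons, and O9-C7 joins the oxygen to the carbon that bears the amide group. C2-N3 drops to a single bond, and C5-C7 drops to a single bond. The transition state is endo, with the amide carbonyl group s-cis to the reacting C5-C7 double bond, and at the saddle point the reacting atoms form a ring of five atoms. New in the product `CC[N:3]1[CH2:2][CH2:5][C@@H:7](C(N)=O)[O:9]1` is an isoxazolidine ring of five atoms, with the ethyl group on an uncharged N3, and C7 a stereocentre that bears the amide group, O9, C5 and one hydrogen. The geometries come from B3LYP-D3(BJ)/def2-SVP; the barriers, electronic energies in the gas phase, count from the complex of the two partners. From the separated molecules this step's barrier at B3LYP-D3(BJ)/def2-SVP reads -0.1 kcal/mol: the minus sign means that the saddle point lies below them; they first bind to a complex 10.8 kcal/mol below them, and from that complex the barriers here are counted. The depth of the complex is no sharp number here: in a double-zeta basis close partners borrow each other's basis functions, and that lowers both the complex and the transition state by a few kcal/mol against the separated molecules. 10.7 kcal/mol at B3LYP-D3(BJ)/def2-SVP, 14.6 kcal/mol at ωB97M-V/def2-TZVP: this step's barrier moves by +3.9 kcal/mol between the two. Eight of ten of the 386 steps of its class computed alike show a move between +1.4 kcal/mol and +4.1 kcal/mol, with a median of +2.8 kcal/mol: this step lies inside that span. A next step of this class computed alike: its barrier at B3LYP-D3(BJ)/def2-SVP plus the class's median, give or take 1.4 kcal/mol, is what to expect at ωB97M-V/def2-TZVP: it held in eight of ten or more of these steps. This step's own sum, 13.5 kcal/mol, misses its barrier at ωB97M-V/def2-TZVP by 1.1 kcal/mol: within the allowance; taken as it is, the barrier at B3LYP-D3(BJ)/def2-SVP misses that at ωB97M-V/def2-TZVP by 3.9 kcal/mol; this step is itself among the 386 steps counted.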